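I start with what is drawn. The amino member is `C/[C:3](=[N:9]\N)[C:6](N)=[N+:8]=[N-:5]`, the methyl member is `C[C:6](=[N+:8]=[N-:5])/[C:3](C)=[N:9]/N`. Both are open chains. A diazo group sits on C6, and the hydrazone carbon C3 is the neighbour of C6. C3 carries a methyl group in both, and N9 carries an amino group in both. The chain runs N9, C3, C6, N8, N5.

What has to happen? N9-N5 forms, and the chain becomes a five-membered ring. For the amino member the whole step is `C/[C:3](=[N:9]\N)[C:6](N)=[N+:8]=[N-:5]>>C[c:3]1[n:9](N)[n:5][n:8][c:6]1N`. The products are `Cc1c(N)nnn1N` and `Cc1nnn(N)c1C`.

Where is the change? It is the group on C6: amino in one, methyl in the other. C6 takes no new bond itself. It lies inside the closing chain, next to N8 and one atom further from N5.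

Now the expectation from the structures alone. The forecaster reasoned that a nitrogen lone pair on C6 would conjugate with the diazo unit and push electron density through N8 to N5. It reasoned that this would stabilise the open amino reactant. The forecaster also thought that N5 would become a less receptive partner for N9. The closure should then cost the amino member part of that conjugation. The methyl group was expected to do none of this. The forecaster therefore expected the methyl member to have the lower barrier, by a moderate gap.

I need a convention before any energy: energies are given in electronic energy at ωB97M-V/def2-TZVP//B3LYP-D3(BJ)/def2-SVP in the gas phase, unless something else is named, and a barrier is counted from the minimum at the reactant end of the path. On which member comes out below: the blind forecast that the methyl member would have the lower barrier does not hold: the barrier in electronic energy above the minimum at the reactant end of the path at ωB97M-V/def2-TZVP//B3LYP-D3(BJ)/def2-SVP in the gas phase for the amino member, 8.7 kcal/mol, is lower than that for the methyl member, 10.0 kcal/mol. As for the size of the gap, the blind forecast of 3.0 kcal/mol for the gap by which the methyl member would lie below the other, both barriers taken in electronic energy above the minimum at the reactant end of the path at ωB97M-V/def2-TZVP//B3LYP-D3(BJ)/def2-SVP in the gas phase, came out 4.3 kcal/mol too large.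

I fix the difference before I move on. In the calculation, the barrier in electronic energy above the minimum at the reactant end of the path at ωB97M-V/def2-TZVP//B3LYP-D3(BJ)/def2-SVP in the gas phase of the amino member lies 1.3 kcal/mol below that of the methyl member.

Next I look at the two transition states. The bond to ask about is N9-N5, the one that closes the ring. The optimised saddle points tell me that N9-N5 at the transition state of the methyl member, 2.21 Å, is shorter than that bond at the transition state of the amino member, 2.26 Å. On position along the path, the transition state is early in both members.

Then the charges on the two ring-closing atoms. A word on definitions: bond orders are Wiberg bond orders in the IAO basis and charges are IAO charges, at B3LYP-D3(BJ)/def2-SVP. For those atoms, the two members are about the same in the charge on N9 and the charge on N5, all at the transition state.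

Where does each step end? At the product end, the reaction energy in electronic energy between the minima at the two ends of the path at ωB97M-V/def2-TZVP//B3LYP-D3(BJ)/def2-SVP in the gas phase for the amino member, -29.3 kcal/mol, is lower than that for the methyl member, -27.4 kcal/mol.

One more check, at the level of the geometry itself. There the amino member has a 7.4 kcal/mol barrier in electronic energy above the minimum at the reactant end of the path at B3LYP-D3(BJ)/def2-SVP in the gas phase for the amino member. The methyl member has an 8.4 kcal/mol barrier in electronic energy above the minimum at the reactant end of the path at B3LYP-D3(BJ)/def2-SVP in the gas phase for the methyl member.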